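`C/[N:9]=[N+:8](\C)[N-:4]C(=O)C(F)(F)F.C/[CH:7]=[CH:2]\C>>C[N:9]1[N:8](C)[N:4](C(=O)C(F)(F)F)[C@H:2](C)[C@@H:7]1C`

`C/[N:9]=[N+:8](\C)[N-:4]C.C/[CH:7]=[CH:2]\C>>C[N:9]1[N:8](C)[N:4](C)[C@H:2](C)[C@@H:7]1C`

The two reactions shown share their class: either one, taken from left to right as drawn, is a 1,3-dipolar cycloaddition of an azimine to an alkene.

The single change between the two reactions lies on N4: the trifluoroacetyl member carries a trifluoroacetyl group there, the methyl member a methyl group. On the left-hand side of each reaction stand two separate molecules. One is the azimine, an open chain of the three nitrogen atoms N9, N8 and N4, drawn with a double bond N9-N8, a positive formal charge on N8 and a negative formal charge on N4. The other is the alkene, with its double bond C7-C2. On the right-hand side of each reaction stands one molecule, a five-membered ring of the atoms N9, N8, N4, C2 and C7, drawn with formal charges on none of the ring atoms. Two bonds are new on that side, N9-C7 and N4-C2, and they close the ring. N9-N8 drops to a single bond, and C7-C2 drops to a single bond. The changed group is bonded directly to N4 on both sides, an atom whose bonds change: in the azimine N4 is the negatively charged end of the chain, and in the ring it is the nitrogen between N8 and C2. In the trifluoroacetyl member N4 holds the carbonyl carbon of the group, and the three fluorine atoms stand on the carbon next to it; in the methyl member N4 holds the methyl carbon.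

Structures are not part of the comparison: reactants and products are those of B3LYP-D3(BJ)/def2-SVP, and so are the harmonic frequencies; neither the level nor the medium changes: each number is a reaction energy at B3LYP-D3(BJ)/def2-SVP in the gas phase; reaction energies are ranked with their signs, the more negative being the lower, and not ranked at 1.0 kcal/mol or less apart; either member's reaction energy is a difference between the separate, relaxed molecules of the two sides: right-hand side less left-hand side; free energy is meant at 298.15 K, with each molecule as an ideal gas at 1 atm; a product that is one molecule has less free motion than the two reactants had, and only the free energy counts that loss of entropy. The reaction energies in electronic energy are -43.4 kcal/mol (the trifluoroacetyl member) and -31.0 kcal/mol (the methyl member): the trifluoroacetyl member is lower in reaction energy by 12.4 kcal/mol. In free energy the reaction energy of the trifluoroacetyl member is -23.6 kcal/mol and that of the methyl member -13.2 kcal/mol; the two differ by 10.4 kcal/mol, with the trifluoroacetyl member the lower. The difference, the methyl member's reaction energy less the trifluoroacetyl member's, is itself a reaction energy: that of a formal exchange, the methyl member's reaction run forwards and the trifluoroacetyl member's run backwards. As the kind of energy changes, the trifluoroacetyl member's reaction energy shifts by +19.8 kcal/mol, the methyl member's by +17.8 kcal/mol; the difference was +12.4 kcal/mol and becomes +10.4 kcal/mol: a change of 2.0 kcal/mol. From 222 reactions of this class 300 pairs were formed and counted: the median shift of a reaction energy is 19.1 kcal/mol in size, the median change of a difference 0.6 kcal/mol; eight in ten differences change by 1.0 kcal/mol or less; ranking is possible in electronic energy for 235 pairs: in free energy the ranking comes out the same in 219, opposite in none, too close to call in 16; this pair was itself counted for the class. For a pair of the class that was not counted, no correction is applied: the difference in electronic energy is taken over in free energy, and eight times out of ten that misses by 1.0 kcal/mol or less; of the 235 ranked pairs the ranking survives in 219; one reaction energy alone shifts by 19.1 kcal/mol in the median, at least double the 0.6 kcal/mol of a difference; the accuracy of the harmonic treatment is not what these counts test. For this pair the rule is off by 2.0 kcal/mol, a miss outside the 1.0 kcal/mol that covers eight pairs in ten; the trifluoroacetyl member stays the lower member, in electronic energy and in free energy.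

How often such an estimate holds was counted on some computed cases of the class; for further cases it may hold less often.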